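Reading the groups off the drawing, `O=[C:1]=[C:7](Cl)Cl.CC(=O)[C:2]#[C:5]C(F)(F)F>>CC(=O)[C:2]1=[C:5](C(F)(F)F)[C:7](Cl)(Cl)[C:1]1=O`, C7 carries two chlorines and is double-bonded to C1, the ketene's middle carbon, which also holds the oxygen. In the other molecule, C2 and C5 share a triple bond, with an acetyl group on C2 and a trifluoromethyl group on C5. As drawn, from left to right, this step is a [2+2] cycloaddition of a ketene with an alkyne to a cyclobutenone. Two bonds form. C7-C5 joins the carbon with the two chlorines to the carbon with the trifluoromethyl group, and C1-C2 joins the ketene's middle carbon to the carbon with the acetyl group. C7-C1 drops to a single bond, and C2-C5 drops to a double bond. New in the product is a four-membered ring running C1, C2, C5, C7, in which C1 is a ring carbonyl carbon and C7 a saturated ring carbon. Both barriers are electronic energies in the gas phase, counted from the separated molecules, on geometries from B3LYP-D3(BJ)/def2-SVP. This step's barrier is 23.4 kcal/mol at M06-2X/def2-TZVP and 22.9 kcal/mol at ωB97M-V/def2-TZVP: it moves by -0.5 kcal/mol. The moves of 102 steps computed alike in its class have the median -0.8 kcal/mol; the middle eight tenths reach from -1.5 kcal/mol to 0.0 kcal/mol: this step lies inside that span. On a next step computed alike the M06-2X/def2-TZVP barrier and the class's median together estimate the barrier that ωB97M-V/def2-TZVP would give, allowance 0.8 kcal/mol: among the steps counted the allowance covered eight of ten or more. By themselves this step's two barriers differ by 0.5 kcal/mol; with the median added the sum reads 22.6 kcal/mol and misses by 0.3 kcal/mol: within the allowance. This step does not belong to the 102 steps counted.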